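`C1CC1[C:6]#[N+:4][CH2-:1].C1CC[C:2](=[O:5])C1`

What happens to the barrier and to the transition state when the cyclopropyl group on C6 gives way to a difluoromethyl group?

The cyclopropyl member is drawn as `C1CC1[C:6]#[N+:4][CH2-:1].C1CC[C:2](=[O:5])C1>>C1CC[C:2]2(C1)[C:6](C1CC1)=[N:4][CH2:1][O:5]2`, the difluoromethyl member as `FC(F)[C:6]#[N+:4][CH2-:1].C1CC[C:2](=[O:5])C1>>FC(F)[C:6]1=[N:4][CH2:1][O:5][C:2]12CCCC2`. Both members start from the same ketone, `[O:5]=[C:2]1CCCC1`, which carries a five-membered ring. In each of them two bonds form in the same step. C6-C2 joins the carbon that carries the group to the carbonyl carbon, and C1-O5 joins the methylene end to the carbonyl oxygen. C2-O5 drops to a single bond, and N4-C6 drops from a triple to a double bond. The product `C1CCC2(C1)OCN=C2C1CC1` holds a second five-membered ring.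

The change sits directly on C6, an atom that gains a bond, while the ketone partner stays as it is. Three questions are open. Does the barrier change, and in which direction? Does C6-C2, at the carbon that carries the group, respond at the transition state? Does C1-O5, at the other end of the chain, respond as well?

For the energies, the level is ωB97M-V/def2-TZVP//B3LYP-D3(BJ)/def2-SVP in the gas phase, the energies are given in electronic energy and a barrier is counted from the complex of the two partners, unless something else is named. In the calculation, from the cyclopropyl member to the difluoromethyl member the barrier in electronic energy above the complex of the two partners at ωB97M-V/def2-TZVP//B3LYP-D3(BJ)/def2-SVP in the gas phase goes up by 1.8 kcal/mol, from 13.2 kcal/mol to 15.0 kcal/mol.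

Now the two transition states. Throughout, by bond order is meant the Wiberg bond order in the IAO basis, at B3LYP-D3(BJ)/def2-SVP. In terms of position on the path, the transition state is early in both members.

The group stands on C6. The bond to ask about is then C6-C2. In the optimised structures, C6-C2 at the transition state of the cyclopropyl member, 2.12 Å, is shorter than that bond at the transition state of the difluoromethyl member, 2.16 Å. Then comes C1-O5, at the methylene end: C1-O5 at the transition state of the difluoromethyl member, 2.22 Å, is shorter than that bond at the transition state of the cyclopropyl member, 2.34 Å.

How do the two bonds stand against each other? For the one member, at the transition state of the cyclopropyl member, C6-C2 is further along than C1-O5. Set side by side, the two members are about the same in the share of its change in bond order that C6-C2 has made and the share of its change in bond order that C1-O5 has made, all at the transition state.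

Where does the step end? The cyclopropyl path arrives at a reaction energy for the cyclopropyl member of -51.3 kcal/mol in electronic energy between the minima at the two ends of the path at ωB97M-V/def2-TZVP//B3LYP-D3(BJ)/def2-SVP in the gas phase. Its counterpart is a reaction energy for the difluoromethyl member of -50.3 kcal/mol in electronic energy between the minima at the two ends of the path at ωB97M-V/def2-TZVP//B3LYP-D3(BJ)/def2-SVP in the gas phase.

One further pair of numbers remains. The calculation also has a barrier for the cyclopropyl member of 13.3 kcal/mol in electronic energy above the complex of the two partners at B3LYP-D3(BJ)/def2-SVP in the gas phase. Beside it stands a barrier for the difluoromethyl member of 15.7 kcal/mol in electronic energy above the complex of the two partners at B3LYP-D3(BJ)/def2-SVP in the gas phase.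

Which distance at the transition state goes with the barrier in this pair?

In this pair the lower barrier in electronic energy above the complex of the two partners at ωB97M-V/def2-TZVP//B3LYP-D3(BJ)/def2-SVP in the gas phase goes with the longer C1-O5 distance at the transition state.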